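`COC(=O)[c:6]1[n:3][n:1][n:4](-c2ccc(C(C)=O)cc2)[n:8]1`

A methyl ester group stands on C6 of the reactant, attached through its carbonyl carbon, and a phenyl ring with an acetyl group in the para position stands on N4, attached through a ring carbon: `COC(=O)[c:6]1[n:3][n:1][n:4](-c2ccc(C(C)=O)cc2)[n:8]1>>COC(=O)[C:6]#[N+:8][N-:4]c1ccc(C(C)=O)cc1.[N:3]#[N:1]`. As drawn, from left to right, this step is a loss of dinitrogen from a 2-substituted tetrazole to a nitrile imine. The tetrazole ring of the reactant has five members, one carbon and four nitrogens, and the drawing gives it no formal charge. The two substituted ring atoms, C6 and N4, are separated on one side by the bonded pair N3 and N1. C6-N3 breaks and N4-N1 breaks. The two cleavages release N3 and N1 as dinitrogen, a neutral molecule of two atoms in which N1-N3 is drawn as a triple bond. Neither N3 nor N1 carries a substituent in the reactant, and in the product each is bonded to the other alone. No bond forms between atoms that stood apart in the reactant, and the product side holds no new connection. The other product is open-chain: the ring is gone, and C6, N8 and N4 remain as a chain of three atoms with C6 and N4 as its two ends. In this chain C6-N8 is drawn as a triple bond. N8 bears a formal positive charge and N4 a formal negative charge, which leaves this product neutral overall as well. The class is one in which one molecule becomes two; for both reaction energies the reactant side's energy is taken off the product side's: a difference between the separate, relaxed molecules of the two sides; energies, geometries and harmonic frequencies alike come from B3LYP-D3(BJ)/def2-SVP, gas phase; free energies are for ideal gases at 298.15 K, each species at 1 atm. For this step the calculation gives a reaction energy of 16.8 kcal/mol in electronic energy and of 0.8 kcal/mol in free energy: its correction is -16.0 kcal/mol. The entropy term alone comes to -13.1 kcal/mol: two molecules move and turn freely where one did, and what was vibration is now free motion; beside the entropy term stands -2.9 kcal/mol of zero-point energy and thermal enthalpy. Taking every class together, over 8,144 computed steps in which one molecule becomes two, none larger than 24 non-hydrogen atoms, the median correction is -15.1 kcal/mol, four in five from -17.1 kcal/mol to -13.3 kcal/mol; for a step whose class is not counted, that gives: electronic reaction energy less 15.1 kcal/mol, margin 2.0 kcal/mol. The margin is too narrow for some kinds of splitting, though, which take off about 18 kcal/mol. For the 274 steps counted in this class alone the correction has a median of -16.5 kcal/mol and spans -17.2 kcal/mol to -15.7 kcal/mol in four cases of five; this step's own correction lies inside that range. Knowing the class sharpens the estimate: take 16.5 kcal/mol off the electronic reaction energy of a further step to reach the one in free energy, margin 0.8 kcal/mol, as far as that range reaches from the median; the two margins come from how far the corrections scatter; the error of the level itself is in neither. On this step the coarser rule gives 1.7 kcal/mol against 0.8 kcal/mol computed: 0.9 kcal/mol apart, inside the coarser rule's margin of 2.0 kcal/mol. The class's rule yields 16.8 kcal/mol less 16.5 kcal/mol, that is 0.3 kcal/mol, and leaves 0.5 kcal/mol to the computed 0.8 kcal/mol: inside the class's margin of 0.8 kcal/mol; on this step the class's rule is the closer of the two.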